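What is the barrier of the step `COC(=O)[C:3]1=[CH:5][C@@H:4]2[C@](C)(C(F)(F)F)C[C@H:2]1[O:9][C:1]2=O>>COC(=O)[C:3]1=[CH:2]C[C@@](C)(C(F)(F)F)[CH:4]=[CH:5]1.O=[C:1]=[O:9]`, and how far does its value depend on the kind of energy, the level of theory and the medium?

In the reactant, C3 carries the ester group and is double-bonded to C5. C4 carries the lactone carbonyl carbon C1 and stands next to the quaternary carbon with its methyl and trifluoromethyl groups. C2 is joined to C3 and to the lactone oxygen O9. The bonds C4-C1 and C2-O9 break. As drawn, from left to right, this step is a retro-Diels-Alder loss of carbon dioxide from the bicyclic adduct of a 2-pyrone and an alkene.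

The forecaster reasoned that the cost of stretching the two breaking bonds would set the barrier. It expected delocalization in the cyclic transition state to offset part of that cost. The forecaster judged that opening the bicyclic frame would lower the barrier as well. For the reaction energy, the forecaster reasoned that two sigma bonds would give way to two pi bonds. The step should be clearly downhill.

For the numbers, barriers are counted from the reactant at its lowest located minimum; unless something else is named they are given in electronic energy, in the gas phase, at ωB97M-V/def2-TZVP//B3LYP-D3(BJ)/def2-SVP. The calculation gives a 37.5 kcal/mol barrier in electronic energy above the reactant at its lowest located minimum at ωB97M-V/def2-TZVP//B3LYP-D3(BJ)/def2-SVP in the gas phase. On the height of this saddle point, the blind forecast of 31.0 kcal/mol for the barrier in electronic energy above the reactant at its lowest located minimum at ωB97M-V/def2-TZVP//B3LYP-D3(BJ)/def2-SVP in the gas phase came out 6.5 kcal/mol too low.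

The first correction brings a 34.7 kcal/mol barrier in electronic energy with zero-point energy above the reactant at its lowest located minimum at ωB97M-V/def2-TZVP//B3LYP-D3(BJ)/def2-SVP in the gas phase. The next kind of energy yields a 35.1 kcal/mol barrier in enthalpy above the reactant at its lowest located minimum at ωB97M-V/def2-TZVP//B3LYP-D3(BJ)/def2-SVP in the gas phase. The step then has a 34.4 kcal/mol barrier in free energy (harmonic, 1 atm) above the reactant at its lowest located minimum at ωB97M-V/def2-TZVP//B3LYP-D3(BJ)/def2-SVP in the gas phase. The treatment of low modes after Grimme gives each vibration an entropy between that of a harmonic oscillator and that of a free rotor, nearer the rotor the softer the vibration, while zero-point energy and enthalpy stay harmonic. This treatment yields a 34.4 kcal/mol barrier in free energy (low modes after Grimme, 1 atm) above the reactant at its lowest located minimum at ωB97M-V/def2-TZVP//B3LYP-D3(BJ)/def2-SVP in the gas phase. The other standard state brings a 34.4 kcal/mol barrier in free energy (low modes after Grimme, 1 M) above the reactant at its lowest located minimum at ωB97M-V/def2-TZVP//B3LYP-D3(BJ)/def2-SVP in the gas phase.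

The geometries now stay fixed while the method changes: with the saddle point and the minima on both sides kept as optimised at B3LYP-D3(BJ)/def2-SVP, the barrier in electronic energy above the reactant at its lowest located minimum in the gas phase comes to 31.5 kcal/mol at B3LYP-D3(BJ)/def2-SVP, 31.2 kcal/mol at B3LYP/6-31G(d), 38.0 kcal/mol at M06-2X/def2-TZVP, 35.4 kcal/mol at ωB97X-D/6-311+G(d,p) and 37.5 kcal/mol at ωB97M-V/def2-TZVP.

Solvent comes last: going from the gas phase to a conductor-like polarizable continuum model of acetonitrile at B3LYP-D3(BJ)/def2-SVP, in electronic energy, lowers the barrier, counted from the reactant at its lowest located minimum, by 1.1 kcal/mol, and going from the gas phase to a conductor-like polarizable continuum model of toluene at B3LYP-D3(BJ)/def2-SVP, in electronic energy, moves the barrier, counted from the reactant at its lowest located minimum, by 0.5 kcal/mol, which counts as about the same.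

The step ends on a -4.6 kcal/mol reaction energy in electronic energy between the minima at the two ends of the path at ωB97M-V/def2-TZVP//B3LYP-D3(BJ)/def2-SVP in the gas phase. The calculation also has a -2.9 kcal/mol reaction energy in electronic energy between the separate, relaxed molecules of the two sides at ωB97M-V/def2-TZVP//B3LYP-D3(BJ)/def2-SVP in the gas phase. The blind forecast of -10.0 kcal/mol for the reaction energy in electronic energy between the separate, relaxed molecules of the two sides at ωB97M-V/def2-TZVP//B3LYP-D3(BJ)/def2-SVP in the gas phase came out 7.1 kcal/mol too low.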